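`Br[C:5]#[N+:6][O-:7].CO/[CH:4]=[CH:9]/C`

Five atoms make up the ring in which the bonds change: C4, C5, N6, O7 and C9. The reaction as drawn is `Br[C:5]#[N+:6][O-:7].CO/[CH:4]=[CH:9]/C>>CO[C@H:4]1[C:5](Br)=[N:6][O:7][C@@H:9]1C`. The step drawn here, read from left to right, is a 1,3-dipolar cycloaddition of a nitrile oxide to an alkene.

The reactant `Br[C:5]#[N+:6][O-:7]` brings three of these atoms as one chain: C5 carries the bromine and is triply bonded to N6, N6 bears a formal positive charge, and O7, bonded to N6, bears a formal negative charge. The partner `CO/[CH:4]=[CH:9]/C` brings the other two: C4 carries the methoxy group, C9 carries the methyl group, and a double bond joins them, with the two groups trans as drawn. Across the arrow, C5-C4 is a new bond and O7-C9 is a new bond, so the chain and the two alkene carbons close into a ring. C4-C9 drops to a single bond. In the drawn product `CO[C@H:4]1[C:5](Br)=[N:6][O:7][C@@H:9]1C`, C5 keeps the bromine and holds a double bond to N6, O7 stays bonded to N6, and C4 and C9 keep their groups and are now stereocentres. These structures name the bonds that are drawn to change; the energies and the course of the path belong to the calculation.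

Here the level is B3LYP-D3(BJ)/def2-SVP in the gas phase, energies are told in electronic energy and a barrier is measured from the complex of the two partners, save where something else is named. Bond orders are Wiberg bond orders in the IAO basis. The two distances to watch along the path are C5-C4 and O7-C9. Once 3% of the stretch of the path in which the bonds change lies behind, the electronic energy at B3LYP-D3(BJ)/def2-SVP in the gas phase has come to 9.1 kcal/mol above the complex of the two partners; C5-C4 measures 2.54 Å (bond order 0.07), O7-C9 measures 2.63 Å (0.05).

Where does the transition state lie? 29% of the stretch of the path in which the bonds change lies before the transition state. How high does it stand? The step has a barrier of 13.6 kcal/mol above the complex of the two partners, in electronic energy at B3LYP-D3(BJ)/def2-SVP in the gas phase. Set beside it is a barrier of 17.5 kcal/mol above the complex of the two partners, in electronic energy at ωB97M-V/def2-TZVP//B3LYP-D3(BJ)/def2-SVP in the gas phase. How far have the two forming bonds changed at the transition state? The two forming bonds have made 25% of their change in bond order at the transition state, on average: by that measure (under 40% early, over 60% late) it is early; where it lies on the way, in per cent of the stretch, is another measure. The path runs in one stage.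

What lengths and bond orders do C5-C4 and O7-C9 reach on the far side of the transition state? Once 75% of the stretch of the path in which the bonds change lies behind, the electronic energy at B3LYP-D3(BJ)/def2-SVP in the gas phase has come to 11.8 kcal/mol below the complex of the two partners; C5-C4 measures 1.69 Å (bond order 0.84), O7-C9 measures 1.93 Å (0.66). The path goes on beyond the point at 75% of that stretch: the energy there is still 29.7 kcal/mol above the minimum at the product end of the path. The calculation finds a reaction energy of -41.5 kcal/mol between the minima at the two ends of the path, in electronic energy at B3LYP-D3(BJ)/def2-SVP in the gas phase. On the same geometries the more reliable ωB97M-V/def2-TZVP gives this step a reaction energy of -51.1 kcal/mol.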